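Question: for the addition of `[CH2-:1]/[N+:8](C)=[CH:7]/C#N` to `C[C:6]#[C:2]OC`, follow the reaction along its path and say where the transition state lies, how the two new bonds develop relative to each other, and how high the barrier is.

Answer. Two bonds have to be made: C7-C2 forms, and C1-C6 forms. No bond breaks. With labels the reaction is `C/[N+:8]([CH2-:1])=[CH:7]\C#N.CO[C:2]#[C:6]C>>CO[C:2]1=[C:6](C)[CH2:1][N:8](C)[C@@H:7]1C#N`. In the first partner, `C/[N+:8]([CH2-:1])=[CH:7]\C#N`, the positively charged N8 carries a methyl group and stands between two carbon ends. One end is C1, a methylene carbon drawn with the negative charge. The other end is C7, which bears a hydrogen and the cyano group. In the second partner, `CO[C:2]#[C:6]C`, the triple bond joins C2, which carries the methoxy group, to C6, which carries a methyl group. In the product `CO[C:2]1=[C:6](C)[CH2:1][N:8](C)[C@@H:7]1C#N` the atoms C1, N8, C7, C2 and C6 make up a five-membered ring. C2-C6 drops to a double bond, C7-N8 drops to a single bond, and the formal charges on N8 and C1 are gone. The drawing also fixes which end meets which: the cyano-bearing carbon is attached to the methoxy-bearing carbon, and the methylene carbon to the methyl-bearing carbon.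

The ends of both partners differ in their substituents, and this leaves three things open. Does one of the new bonds run in front of the other, or do they keep pace? Where in the stretch of bond change does the saddle point stand? How high is it?

Two conventions are needed for the walk along the path. For the energies, the level is B3LYP-D3(BJ)/def2-SVP in the gas phase and the energies are given in electronic energy, unless something else is named; a barrier is counted from the complex of the two partners. For the bonds, by bond order is meant the Wiberg bond order in the IAO basis.

The place to look in the middle of the stretch is the pair of gaps between the partners, one at each end of the three-atom unit. The calculation finds that at 50% of the stretch of the path in which the bonds change the electronic energy at B3LYP-D3(BJ)/def2-SVP in the gas phase is 4.4 kcal/mol above the complex of the two partners, with C7-C2 at 2.14 Å (bond order 0.46), C1-C6 at 2.23 Å (0.47).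

Next, look at the same two contacts close to the product end, where the ring atoms stand at bonding distance. There, at 97% of that stretch the energy is -50.9 kcal/mol, with C7-C2 at 1.63 Å (bond order 0.90), C1-C6 at 1.59 Å (0.95).

Where does the saddle point stand on this scale? According to the computed path, the transition state lies at 30% of the stretch of the path in which the bonds change. By the measure of bond change, judged by how far the bond changes have come, the transition state is early.

How high is that point? The optimised structures give a barrier of 10.2 kcal/mol in electronic energy above the complex of the two partners at B3LYP-D3(BJ)/def2-SVP in the gas phase. A single-point energy on the same geometries yields a barrier of 10.1 kcal/mol in electronic energy above the complex of the two partners at ωB97M-V/def2-TZVP//B3LYP-D3(BJ)/def2-SVP in the gas phase.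

That leaves the question of sequence between the two ends. In the calculation, along the path C7-C2 and C1-C6 change together.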